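Start with the drawing, class: `C[Si](C)(C)O[C:8]1=[CH:9][CH2:1][C:3]1=O>>C[Si](C)(C)O[C:8]([CH:9]=[CH2:1])=[C:3]=O`. What sits on the reacting atoms? On the left you have a ring of four carbons. C3 carries the carbonyl oxygen, and its ring neighbour C8 carries the trimethylsilyloxy group. C8 is double-bonded to C9, which bears one hydrogen. C9 is joined to C1, a methylene carbon, and C1 is bonded back to C3. Now look at the right side. C3-C1 breaks. C3-C8 rises to a double bond, C9-C1 rises to a double bond, and C8-C9 drops to a single bond.

As drawn, from left to right, this step is an electrocyclic ring opening of a cyclobutenone to a vinylketene.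

What does this step cost? And is "the barrier" one number, or several? Let us pin down the setting. The setting, unless another is named: electronic energy, ωB97M-V/def2-TZVP//B3LYP-D3(BJ)/def2-SVP, the gas phase, with a barrier measured from the reactant at its lowest located minimum. The step faces a 35.3 kcal/mol barrier in electronic energy above the reactant at its lowest located minimum at ωB97M-V/def2-TZVP//B3LYP-D3(BJ)/def2-SVP in the gas phase.

Now walk through the kinds of energy, one at a time. What do you get once zero-point energy comes in? You get a 33.4 kcal/mol barrier in electronic energy with zero-point energy above the reactant at its lowest located minimum at ωB97M-V/def2-TZVP//B3LYP-D3(BJ)/def2-SVP in the gas phase. The enthalpy of activation is the difference in enthalpy between the saddle point and the reactant it starts from. Here the calculation finds a 33.5 kcal/mol barrier in enthalpy above the reactant at its lowest located minimum at ωB97M-V/def2-TZVP//B3LYP-D3(BJ)/def2-SVP in the gas phase. And free energy? The step then has a 33.1 kcal/mol barrier in free energy (harmonic, 1 atm) above the reactant at its lowest located minimum at ωB97M-V/def2-TZVP//B3LYP-D3(BJ)/def2-SVP in the gas phase. Change the treatment of the low modes and you read a 33.3 kcal/mol barrier in free energy (low modes after Grimme, 1 atm) above the reactant at its lowest located minimum at ωB97M-V/def2-TZVP//B3LYP-D3(BJ)/def2-SVP in the gas phase. What about the standard state? Switch it, and the harmonic treatment gives a 33.1 kcal/mol barrier in free energy (harmonic, 1 M) above the reactant at its lowest located minimum at ωB97M-V/def2-TZVP//B3LYP-D3(BJ)/def2-SVP in the gas phase. The other treatment of the low modes gives a 33.3 kcal/mol barrier in free energy (low modes after Grimme, 1 M) above the reactant at its lowest located minimum at ωB97M-V/def2-TZVP//B3LYP-D3(BJ)/def2-SVP in the gas phase.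

Next question: what does the level of theory do? Keep the geometries and change only the method. With the saddle point and the minima on both sides kept as optimised at B3LYP-D3(BJ)/def2-SVP, the barrier in electronic energy above the reactant at its lowest located minimum in the gas phase comes to 32.1 kcal/mol at B3LYP-D3(BJ)/def2-SVP, 35.1 kcal/mol at M06-2X/6-311+G(d,p), 36.6 kcal/mol at M06-2X/6-31G(d), 38.1 kcal/mol at ωB97X-D/def2-SVP and 35.3 kcal/mol at ωB97M-V/def2-TZVP. How does each one stand against the level of the geometry itself? Take them in turn. Going from B3LYP-D3(BJ)/def2-SVP to M06-2X/6-311+G(d,p)//B3LYP-D3(BJ)/def2-SVP, in electronic energy in the gas phase, raises the barrier, counted from the reactant at its lowest located minimum, by 3.0 kcal/mol. Likewise, going from B3LYP-D3(BJ)/def2-SVP to M06-2X/6-31G(d)//B3LYP-D3(BJ)/def2-SVP, in electronic energy in the gas phase, raises the barrier, counted from the reactant at its lowest located minimum, by 4.5 kcal/mol. Lastly, going from B3LYP-D3(BJ)/def2-SVP to ωB97X-D/def2-SVP//B3LYP-D3(BJ)/def2-SVP, in electronic energy in the gas phase, raises the barrier, counted from the reactant at its lowest located minimum, by 6.0 kcal/mol.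

Where does the step lead? The step shows a reaction energy that comes to 14.1 kcal/mol in electronic energy between the minima at the two ends of the path at B3LYP-D3(BJ)/def2-SVP in the gas phase. The step has a reaction energy that comes to 15.0 kcal/mol in electronic energy between the minima at the two ends of the path at ωB97M-V/def2-TZVP//B3LYP-D3(BJ)/def2-SVP in the gas phase.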